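`CC(=O)[C:7]#[N+:4][O-:3].CC(=O)[C:5]#[CH:2]`

How far along its path does the saddle point of this step lie, and where does that place the step among the others of its class?

At the saddle point the reacting atoms form a ring of five, C7, N4, O3, C2 and C5, and these atoms come from the two reactants of `CC(=O)[C:7]#[N+:4][O-:3].CC(=O)[C:5]#[CH:2]>>CC(=O)[c:7]1[n:4][o:3][cH:2][c:5]1C(C)=O`. As drawn, from left to right, this step is a 1,3-dipolar cycloaddition of a nitrile oxide to an alkyne.

The nitrile oxide is `CC(=O)[C:7]#[N+:4][O-:3]`. Its reacting chain runs C7, N4, O3: C7 is joined to N4 by a triple bond, N4 carries the formal positive charge, and O3, joined to N4 by a single bond, carries the formal negative charge. C7 bears an acetyl group, so a carbonyl carbon stands directly on the carbon end of the chain. The alkyne is `[CH:2]#[C:5]C(C)=O`. Its triple bond joins C5 and C2; C2 is the terminal carbon and bears one hydrogen, while C5 bears a second acetyl group. Each reactant therefore has an acetyl group on one reacting carbon.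

Two bonds form between the reactants. C7-C5 forms between the two carbons that bear the acetyl groups, and O3-C2 forms between the oxygen of the nitrile oxide and the carbon that bears the hydrogen. No bond breaks. The product is `CC(=O)[c:5]1[cH:2][o:3][n:4][c:7]1C(C)=O`, an isoxazole whose ring runs from C7 to N4, O3, C2, C5 and back to C7. Drawn with localised bonds, C7-N4 drops to a double bond and C5-C2 drops to a double bond. N4-O3 is drawn as a single bond on both sides, and the formal charges on N4 and O3 are gone from the product. There the two acetyl groups stand on the neighbouring ring atoms C7 and C5, while C2 keeps its hydrogen and has O3 and C5 as its ring neighbours. N4 and O3 carry no substituent in the product.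

How far a bond has come means the share that it has made of its change in Wiberg bond order between the path's two ends; energies are electronic, at B3LYP-D3(BJ)/def2-SVP, in the gas phase, counted from the complex of the two partners. 15.0 kcal/mol is the barrier, -76.5 kcal/mol the reaction energy. At the saddle point C7-C5 measures 2.24 Å (bond order 0.24) and O3-C2 measures 2.39 Å (bond order 0.18). 17%: so far, on the mean, the two forming bonds have come at the saddle point; over 118 steps of the class, computed alike, the median is 18%, and the middle eight tenths run from 16% to 20%: this step lies at the lower edge of that span, within a point of its end. Halved at the median of their reaction energies, -76.2 kcal/mol, these steps show a median of 17% at the saddle points of the more downhill half and of 19% in the other half: in this class the bonds have come less far at the saddle points of the more downhill steps; this step is of the more downhill half. Three classes, computed alike and ordered by their median reaction energies, each with that median and, behind it, the median of how far the bonds have come at its saddle points: this step's class, 118 steps: -76.2 kcal/mol, 18%; a [2+2] cycloaddition of two ketenes to a 4-alkylidene beta-lactone (the diketene type), 251 steps: -30.8 kcal/mol, 33%; a loss of carbon monoxide from a pyrrole-2,3-dione to an imidoylketene, 49 steps: +39.7 kcal/mol, 75%. On a next step of this step's class allow for 2 points to either side of the class's median: eight of ten or more of its steps lie within that; less far the more downhill that next step is. At the more reliable ωB97M-V/def2-TZVP the median reaction energy for the loss of carbon monoxide from a pyrrole-2,3-dione to an imidoylketene would be about +31 kcal/mol in place of +39.7 kcal/mol.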